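Which groups sit at the reacting atoms of `COC(=O)[CH:7]=[N+:6]=[N-:9].CCS(=O)(=O)[C:8]#[N:2]>>CCS(=O)(=O)[C:8]1=[N:2][N:9]=[N:6][C@@H:7]1C(=O)OC`? In the diazo compound `COC(=O)[CH:7]=[N+:6]=[N-:9]`, C7 carries one hydrogen and a methyl ester group, attached through the ester's carbonyl carbon, and a double bond joins C7 to N6. N6 bears the formal positive charge, and N9, at the end of the chain, bears the formal negative charge. In the nitrile `CCS(=O)(=O)[C:8]#[N:2]`, C8 carries an ethylsulfonyl group through a carbon-sulfur bond, and a triple bond joins C8 to N2, which has no other neighbour.

The step drawn here, read from left to right, is a 1,3-dipolar cycloaddition of a diazo compound to a nitrile.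

Which atoms become newly bonded? C7 meets C8, and N9 meets N2, so two bonds form: C7-C8 and N9-N2. The saddle point holds C7, N6, N9, N2 and C8 in a ring of five atoms, and there the ester's carbonyl group is s-cis to the reacting C7-N6 double bond.

What becomes of the bonds already present? C7-N6 drops to a single bond, and C8-N2 drops from a triple bond to a double bond. N6-N9 is drawn as a double bond on both sides of the arrow. The formal charges on N6 and N9 are gone from the drawn product. The ester group and the ethylsulfonyl group keep their own bonds as drawn.

What is new in the product `CCS(=O)(=O)[C:8]1=[N:2][N:9]=[N:6][C@@H:7]1C(=O)OC`? A ring of five atoms, three of them nitrogen, closes through the new bonds. C7 is now a stereocentre that bears the hydrogen and the ester group, and C8 bears the ethylsulfonyl group.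

Gas phase, electronic energies, barriers from the separated molecules; the geometries come from B3LYP-D3(BJ)/def2-SVP.

+7.3 kcal/mol: by so much this step's barrier moves from B3LYP-D3(BJ)/def2-SVP, 3.6 kcal/mol, to B3LYP-D3(BJ)/def2-TZVP, 10.9 kcal/mol.

Its class, 47 steps computed alike, has a median of +3.2 kcal/mol for that change, with eight of ten from +2.3 kcal/mol to +7.0 kcal/mol: this step lies over the upper end of that span.

The barrier at B3LYP-D3(BJ)/def2-SVP with the class's median added came within 3.8 kcal/mol of the barrier at B3LYP-D3(BJ)/def2-TZVP in eight of ten or more of these steps: allow for as much on a next step of the class.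

On this step itself 3.6 kcal/mol with the median added gives 6.8 kcal/mol, 4.1 kcal/mol from the 10.9 kcal/mol at B3LYP-D3(BJ)/def2-TZVP: outside that allowance; taken as it is, the barrier at B3LYP-D3(BJ)/def2-SVP misses that at B3LYP-D3(BJ)/def2-TZVP by 7.3 kcal/mol; this step is itself among the 47 steps counted.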